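The bonds to be made and broken are read from the drawn reaction, `FC(F)(F)C1CC[C:7](=[O+:3][O-:4])[CH2:6]C1>>FC(F)(F)[C@H]1CC[C:7]([O:3][OH:4])=[CH:6]C1`: H6-O4 forms and H6-C6 breaks. The step drawn here, read from left to right, is a 1,4-shift of a hydrogen from the syn alkyl group of a carbonyl oxide to its end oxygen. The reactant is a carbonyl oxide built on a saturated six-membered carbocycle. Its ring carbon C7 carries a double bond to O3, and O3 carries O4 as the end oxygen; as drawn, O3 bears a formal positive charge and O4 a formal negative charge. C7 has two ring neighbours, and one of them is C6, a methylene carbon that holds H6 and a second hydrogen. The ring carbon three bonds from C7 in either direction bears the trifluoromethyl group. The chain of atoms H6, C6, C7, O3 and O4 links the two ends of the shift. In the same step, C6-C7 rises to a double bond and C7-O3 drops to a single bond. The product is a neutral vinyl hydroperoxide on a cyclohexene ring: C7 now bears the hydroperoxy group, O4 bears the former H6, C6 bears one hydrogen, and neither oxygen has a formal charge. In this class one molecule passes through the saddle point; level, geometries and harmonic frequencies: B3LYP-D3(BJ)/def2-SVP; an ideal gas, 298.15 K, 1 atm; barriers count from the reactant at its lowest located minimum. Three terms lead from the electronic barrier to the free energy of activation: zero-point energy, thermal enthalpy, and minus the temperature times the entropy, each as a change. This step's correction, -2.1 kcal/mol, is the barrier in free energy, 12.7 kcal/mol, less the electronic barrier, 14.8 kcal/mol. A median correction of -2.4 kcal/mol comes from 63 counted steps of the class; the range -3.4 kcal/mol to -2.0 kcal/mol covers four of five; the step told here lies inside that range. The class's lesson for a further step: electronic barrier less 2.4 kcal/mol for the barrier in free energy; a margin of 1.0 kcal/mol covered at least four in five counted steps. Here: 12.4 kcal/mol with the median correction, 12.7 kcal/mol by the calculation: 0.3 kcal/mol apart, inside the margin.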